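Start with what sits on the reacting atoms in this step: `O=c1o[cH:7][cH:2][cH:5][c:6]1C(F)(F)F.c1coc([C:9]#[CH:1])c1>>O=C1O[C@H:7]2[CH:2]=[CH:5][C@:6]1(C(F)(F)F)[C:9](c1ccco1)=[CH:1]2`. In the six-membered ring on the left, C6 carries the trifluoromethyl group and stands next to the carbonyl carbon, while C7 is bonded to the ring oxygen. In the other molecule, C9 carries the furan ring and C1 is the alkyne end with its hydrogen.

The step drawn here, read from left to right, is a Diels-Alder reaction of a 2-pyrone with an alkyne.

Which bonds must change? C6-C9 and C7-C1 form. C9-C1 drops to a double bond, C6-C5 and C2-C7 drop to single bonds, and C5-C2 rises to a double bond.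

What would you expect from these structures? One would expect the trifluoromethyl group and the ester carbonyl to make the pyrone ring a good acceptor, and the furyl group should push electron density into the alkyne. The forecaster reasoned that an alkyne would be a worse two-atom partner than an alkene. It thought the substituents on both sides should still bring the barrier below that of an unsubstituted pyrone with a plain alkyne. For the reaction energy, two new single bonds should replace two pi bonds and release energy. The forecaster expected the lost delocalization of the pyrone ring to claw back a portion.

How high is the climb, then? Energies are given in electronic energy at ωB97M-V/def2-TZVP//B3LYP-D3(BJ)/def2-SVP in the gas phase, unless something else is named, and a barrier is counted from the separated molecules. The calculation gives a barrier of 22.8 kcal/mol in electronic energy above the separated molecules at ωB97M-V/def2-TZVP//B3LYP-D3(BJ)/def2-SVP in the gas phase. The blind forecast of 24.0 kcal/mol for the barrier in electronic energy above the separated molecules at ωB97M-V/def2-TZVP//B3LYP-D3(BJ)/def2-SVP in the gas phase lies 1.2 kcal/mol over the calculated value and counts as a hit.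

What changes if you keep the same structures and swap the method? Keeping the structures of the saddle point and of the minima on both sides as B3LYP-D3(BJ)/def2-SVP gave them, the barrier in electronic energy above the separated molecules in the gas phase is 12.9 kcal/mol at B3LYP-D3(BJ)/def2-SVP, 20.8 kcal/mol at B3LYP/6-31G(d), 11.6 kcal/mol at PBE0-D3(BJ)/def2-SVP, 15.0 kcal/mol at PBE0-D3(BJ)/def2-TZVP and 22.8 kcal/mol at ωB97M-V/def2-TZVP. Now look at each shift against the geometry's own level. Going from B3LYP-D3(BJ)/def2-SVP to B3LYP/6-31G(d)//B3LYP-D3(BJ)/def2-SVP, in electronic energy in the gas phase, raises the barrier, counted from the separated molecules, by 7.9 kcal/mol. Next, going from B3LYP-D3(BJ)/def2-SVP to PBE0-D3(BJ)/def2-SVP//B3LYP-D3(BJ)/def2-SVP, in electronic energy in the gas phase, lowers the barrier, counted from the separated molecules, by 1.3 kcal/mol. Finally, going from B3LYP-D3(BJ)/def2-SVP to PBE0-D3(BJ)/def2-TZVP//B3LYP-D3(BJ)/def2-SVP, in electronic energy in the gas phase, raises the barrier, counted from the separated molecules, by 2.1 kcal/mol.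

Where does the step lead? The calculation finds a reaction energy in electronic energy between the minima at the two ends of the path at B3LYP-D3(BJ)/def2-SVP in the gas phase that comes to -27.9 kcal/mol. The same path shows a reaction energy in electronic energy between the minima at the two ends of the path at ωB97M-V/def2-TZVP//B3LYP-D3(BJ)/def2-SVP in the gas phase that comes to -32.2 kcal/mol. The separated molecules show a reaction energy in electronic energy between the separate, relaxed molecules of the two sides at ωB97M-V/def2-TZVP//B3LYP-D3(BJ)/def2-SVP in the gas phase that comes to -37.7 kcal/mol. The blind forecast of -24.0 kcal/mol for the reaction energy in electronic energy between the separate, relaxed molecules of the two sides at ωB97M-V/def2-TZVP//B3LYP-D3(BJ)/def2-SVP in the gas phase lies 13.7 kcal/mol over the calculated value.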